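In `Br[C:2]([CH:7]=[CH2:6])=[CH2:3].c1coc(C[CH:9]=[O:5])c1>>Br[C:2]1=[CH:7][CH2:6][C@@H:9](Cc2ccco2)[O:5][CH2:3]1`, a bromine sits on C2, the carbon next to the reacting methylene end C3, and C6 is a methylene end as well, joined to C7, which carries one hydrogen. In the second molecule the carbonyl carbon C9 holds one hydrogen and a methylene group that leads to a furan ring, and the carbonyl oxygen O5 is bonded to C9 alone.

As drawn, from left to right, this step is a hetero-Diels-Alder reaction of a diene with a heterodienophile.

Which bonds change between the two sides as drawn? Two bonds form, C6-C9 and C3-O5. C7-C2 rises to a double bond, while C6-C7, C2-C3 and C9-O5 each drop to a single bond. The product as drawn carries a six-membered ring of C2, C7, C6, C9, O5 and C3, with the bromine on C2 and the furan-bearing methylene group on C9.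

Where does the calculation stand? The saddle point and the minima on both sides were optimised at B3LYP-D3(BJ)/def2-SVP. At the saddle point the reacting atoms form a ring of six atoms, and the transition state is endo. Every other level is a single point on those structures.

What does each change of level do to the barrier of this one saddle point, and in which direction? What follows is electronic energy at B3LYP-D3(BJ)/def2-SVP in the gas phase, with each barrier counted from the separated molecules, wherever nothing else is named.

One level changes the basis set alone. The calculation finds that from B3LYP-D3(BJ)/def2-SVP to B3LYP-D3(BJ)/def2-TZVP//B3LYP-D3(BJ)/def2-SVP the barrier, counted from the separated molecules, rises by 3.3 kcal/mol; both barriers are in electronic energy in the gas phase. Another level keeps the basis set and names a different functional. For this pair, from B3LYP-D3(BJ)/def2-SVP to ωB97X-D/def2-SVP//B3LYP-D3(BJ)/def2-SVP the barrier, counted from the separated molecules, rises by 2.9 kcal/mol; both barriers are in electronic energy in the gas phase. Two levels remain, and they differ from the geometry's own in both parts of their names. Computed as a single point, from B3LYP-D3(BJ)/def2-SVP to B3LYP/6-31G(d)//B3LYP-D3(BJ)/def2-SVP the barrier, counted from the separated molecules, rises by 7.8 kcal/mol; both barriers are in electronic energy in the gas phase. For the remaining level, from B3LYP-D3(BJ)/def2-SVP to M06-2X/6-31G(d)//B3LYP-D3(BJ)/def2-SVP the barrier, counted from the separated molecules, rises by 1.5 kcal/mol; both barriers are in electronic energy in the gas phase.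

How high is the barrier itself at each level, taken in the same order? The calculation assigns the saddle point an 18.5 kcal/mol barrier in electronic energy above the separated molecules at B3LYP-D3(BJ)/def2-SVP in the gas phase. Then stands a 21.8 kcal/mol barrier in electronic energy above the separated molecules at B3LYP-D3(BJ)/def2-TZVP//B3LYP-D3(BJ)/def2-SVP in the gas phase. Next comes a 21.4 kcal/mol barrier in electronic energy above the separated molecules at ωB97X-D/def2-SVP//B3LYP-D3(BJ)/def2-SVP in the gas phase. The single points on the other basis set give a 26.3 kcal/mol barrier in electronic energy above the separated molecules at B3LYP/6-31G(d)//B3LYP-D3(BJ)/def2-SVP in the gas phase. Beside it stands a 20.0 kcal/mol barrier in electronic energy above the separated molecules at M06-2X/6-31G(d)//B3LYP-D3(BJ)/def2-SVP in the gas phase.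

And what do the two sides of the step come to at each level? The step as a whole comes out with a reaction energy that comes to -29.4 kcal/mol in electronic energy between the separate, relaxed molecules of the two sides at B3LYP-D3(BJ)/def2-SVP in the gas phase. Then stands a reaction energy that comes to -23.4 kcal/mol in electronic energy between the separate, relaxed molecules of the two sides at B3LYP-D3(BJ)/def2-TZVP//B3LYP-D3(BJ)/def2-SVP in the gas phase. Next comes a reaction energy that comes to -35.4 kcal/mol in electronic energy between the separate, relaxed molecules of the two sides at ωB97X-D/def2-SVP//B3LYP-D3(BJ)/def2-SVP in the gas phase. The single points on the other basis set give a reaction energy that comes to -24.4 kcal/mol in electronic energy between the separate, relaxed molecules of the two sides at B3LYP/6-31G(d)//B3LYP-D3(BJ)/def2-SVP in the gas phase. Beside it stands a reaction energy that comes to -36.4 kcal/mol in electronic energy between the separate, relaxed molecules of the two sides at M06-2X/6-31G(d)//B3LYP-D3(BJ)/def2-SVP in the gas phase. Outside that comparison, ωB97M-V/def2-TZVP, which benchmarks usually find more accurate, gives this step a barrier of 23.6 kcal/mol and a reaction energy of -30.7 kcal/mol on the same geometries.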